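`Clc1ccc([C:5]#[N+:9][S-:6])cc1.C[C:4](C=O)=[CH2:8]`

What sits on the atoms that are about to react? On the alkene `[CH2:8]=[C:4](C)C=O`, C4 carries a methyl group and an aldehyde group, and C8 is a bare methylene end. The other partner is a linear chain of three atoms, C5, N9 and S6, with a formal positive charge on N9 and a formal negative charge on S6. S6 carries nothing further. C5 carries the group that changes from member to member.

Which bonds change? Two new bonds form, C5-C4 and S6-C8. C5-N9 drops to a double bond, and C4-C8 drops to a single bond. The product holds a five-membered ring of three carbons, one nitrogen and one sulfur, with the methyl and aldehyde groups on the same ring carbon. For the 4-chlorophenyl member the step is drawn as `Clc1ccc([C:5]#[N+:9][S-:6])cc1.C[C:4](C=O)=[CH2:8]>>C[C@:4]1(C=O)[C:5](c2ccc(Cl)cc2)=[N:9][S:6][CH2:8]1`.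

What differs? The group on C5, and it comes in two kinds. In `[S-:6][N+:9]#[C:5]c1ccc(Cl)cc1`, the 4-chlorophenyl member, and `Fc1ccccc1[C:5]#[N+:9][S-:6]`, the 2-fluorophenyl member, a benzene ring is joined to C5 through a ring carbon. The chlorine stands on the ring position opposite that carbon, and the fluorine stands on the position right next to it. In `COC(=O)C[C:5]#[N+:9][S-:6]`, the (methoxycarbonyl)methyl member, and `CCC[C:5]#[N+:9][S-:6]`, the propyl member, C5 is joined to a methylene carbon. That methylene carries an ester group in the first of these and a chain of two further carbons in the second.

How should the barriers rank? The forecaster reasoned that the propyl group would push electron density into the dipole and would give up no conjugation on bending, and it expected the lowest barrier there. The forecaster expected that the ester would draw density away inductively and would put the (methoxycarbonyl)methyl member a little above propyl. The two aryl rings were thought to be conjugated with the dipole, and that conjugation would have to be partly given up on bending. The forecaster argued that the ortho fluorine would twist its ring and would cost less on the way to the transition state, but the twist is a mistaken premise for the starting dipole, which is linear and gives the ring nothing to twist against. The forecaster expected that the chlorine would pull electron density from the dipole, and it judged that the 4-chlorophenyl member would stand highest with the 2-fluorophenyl member just below.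

Energies enter here, and energies are given in electronic energy at ωB97M-V/def2-TZVP//B3LYP-D3(BJ)/def2-SVP in the gas phase, unless something else is named, and a barrier is counted from the separated molecules. The blind forecast that the barriers would rise in the order the propyl member, the (methoxycarbonyl)methyl member, the 2-fluorophenyl member and the 4-chlorophenyl member holds as far as the calculation tells them apart: in rising order of the barrier in electronic energy above the separated molecules at ωB97M-V/def2-TZVP//B3LYP-D3(BJ)/def2-SVP in the gas phase: the (methoxycarbonyl)methyl member, 2.8 kcal/mol, and the propyl member, 3.7 kcal/mol, about the same; the 2-fluorophenyl member, 5.1 kcal/mol, and the 4-chlorophenyl member, 5.7 kcal/mol, about the same. Across the four members the calculation has a range of 2.9 kcal/mol between the lowest and the highest value of the barrier in electronic energy above the separated molecules at ωB97M-V/def2-TZVP//B3LYP-D3(BJ)/def2-SVP in the gas phase in the series. Beside that stands a range of 4.2 kcal/mol between the lowest and the highest value of the barrier in electronic energy above the separated molecules at B3LYP-D3(BJ)/def2-SVP in the gas phase in the series.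

The transition states come next: by bond order is meant the Wiberg bond order in the IAO basis, by charge the IAO charge, at B3LYP-D3(BJ)/def2-SVP. The transition state is early in all four members. C5-C4 has covered 25% of the way to its product bond order at the transition state of the (methoxycarbonyl)methyl member, and S6-C8 has covered 38% of the way to its product bond order. C5-C4 has covered 25% of the way to its product bond order at the transition state of the 4-chlorophenyl member, and S6-C8 has covered 43% of the way to its product bond order. At the sulfur end of the new ring, in rising order of the length of S6-C8 at the transition state: the 2-fluorophenyl member, 2.43 Å, and the 4-chlorophenyl member, 2.43 Å, and the propyl member, 2.45 Å, about the same; the (methoxycarbonyl)methyl member, 2.49 Å.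

Does the reaction energy go along with the barrier here? In rising order of the reaction energy in electronic energy between the separate, relaxed molecules of the two sides at ωB97M-V/def2-TZVP//B3LYP-D3(BJ)/def2-SVP in the gas phase: the (methoxycarbonyl)methyl member, -50.4 kcal/mol; the 4-chlorophenyl member, -46.5 kcal/mol; the 2-fluorophenyl member, -45.2 kcal/mol, and the propyl member, -44.6 kcal/mol, about the same. Among the four members, in two of the three pairs that differ in both, the lower barrier in electronic energy above the separated molecules at ωB97M-V/def2-TZVP//B3LYP-D3(BJ)/def2-SVP in the gas phase goes with the lower reaction energy between the separate, relaxed molecules of the two sides, in the other one with the higher: the two do not go one way together; in one further pair the barrier differs though the reaction energy does not.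

Next come the charges on C5, the atom that bears the group that changes. The two members with a benzene ring on C5 come to a charge of 0.12 e on C5 at the transition state of the 4-chlorophenyl member and a charge of 0.13 e on C5 at the transition state of the 2-fluorophenyl member. The two members with a methylene carbon on C5 come to a charge of 0.14 e on C5 at the transition state of the (methoxycarbonyl)methyl member and a charge of 0.15 e on C5 at the transition state of the propyl member.

And the charge on S6 at the transition state? In rising order of the charge on S6 at the transition state: the (methoxycarbonyl)methyl member, 0.08 e, and the propyl member, 0.08 e, about the same; the 2-fluorophenyl member, 0.11 e, and the 4-chlorophenyl member, 0.11 e, about the same. Among the four members, in every pair that differs in both, the lower barrier in electronic energy above the separated molecules at ωB97M-V/def2-TZVP//B3LYP-D3(BJ)/def2-SVP in the gas phase goes with the less positive charge on S6 at the transition state.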